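Here is the step: `[Pd+:3](<-[P:6](C)(C)c1ccccc1)(<-[OH:1][B-:2](O)(O)[c:5]1ccc(cc1)F)[c:4]1sc([C@@H]2O[C@H](CO)[C@@H](O)[C@H](O)[C@H]2O)cc1Cc1ccc(s1)-c1ccc(cc1)F>>[Pd:3]([c:4]1sc([C@@H]2O[C@@H]([C@@H](O)[C@@H]([C@H]2O)O)CO)cc1Cc1sc(cc1)-c1ccc(cc1)F)(<-[OH:1][B:2](O)O)([c:5]1ccc(cc1)F)<-[P:6](C)(c1ccccc1)C`. Start at the fluorophenyl ring at the far end of the chain. It sits on a thiophene, a methylene links that thiophene to a second thiophene, and this second ring carries the sugar and reaches the metal through C4. Pd3 carries dimethylphenylphosphine through P6. The third ligand on Pd3 is O1, a hydroxyl oxygen on B2, and B2 also holds two further hydroxyl groups and the fluorophenyl ring through C5. C5 already touches Pd3 at the start, though the drawing shows no bond between the two. The step is a transmetalation from a bound boronate. C5 leaves B2 for Pd3. This is a single step of the cycle, from a complex treated as already formed.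

The forecaster read the start as a square-planar palladium with a strained ring running through Pd3, O1, B2 and C5, and judged that the contact at C5 had already paid most of the organising cost. Only a shift of electron density from the carbon-boron bond to the metal seemed left, and that argued for a modest barrier. The para fluorine was taken to dull the aryl ring a little, yet the anionic boron and the cationic metal looked strong enough to outweigh it. At the saddle point the forecaster pictured C5 sliding toward palladium with its ring tilting out of the coordination plane, the forming bond already near its final length and the breaking bond only partly stretched, an early, carbon-bridged structure. B2 was expected to begin flattening on its way to a neutral trigonal boron. For the end, a strong metal-aryl bond, relieved ring strain and the loss of charge separation pointed to a clearly downhill step, even with O1 now a weaker donor. The thienyl group, sugar and phosphine were treated as spectators.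

The neural network potential OrbMol v2 yielded both energies and geometries. Pd3-C5 comes to 2.15 Å at the saddle, against 2.30 Å before the step and 2.04 Å after the step. On that forecast, the forecast of 2.21 Å for the forming bond at the transition state lay 0.06 Å too long. C5-B2 is 1.66 Å before the step and 2.03 Å at the saddle. Likewise, the guess of 1.90 Å for the breaking bond at the saddle point came out 0.13 Å too short. At the transition state C5 stands opposite P6, and O1 opposite C4. The angle C4-Pd3-C5 runs from 107° through 91° at the saddle point to 88°. B2-O1 moves from 1.56 Å through 1.47 Å at the saddle point to 1.40 Å. The potential approximates ωB97M-V/def2-TZVPD. Pd3-P6 runs from 2.23 Å through 2.29 Å at the saddle point to 2.36 Å. At the transition state Pd3-C4 reads 1.98 Å; it is 1.98 Å before the step and 1.97 Å after the step. Now the energies. Gas-phase electronic energy is meant, counted from the first minimum. The step climbs a 10.9 kcal/mol barrier. The path began from one initial conformer. The guess for the barrier, 9.0 kcal/mol, proved 1.9 kcal/mol too low. Counted from the start, the final form is 4.1 kcal/mol lower. The final form faces a return barrier of 15.0 kcal/mol. For end minus start the guess stood at -17.0 kcal/mol, 12.9 kcal/mol too low.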